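At the reactant end of the path there are two separate molecules, and the reaction as drawn is `C[C:8]#[N+:7][CH2-:5].C[C:6](C)=[CH:1]C(F)(F)F>>C[C:8]1=[N:7][CH2:5][C@H:1](C(F)(F)F)[C:6]1(C)C`. One molecule has C5, a methylene carbon with a formal negative charge, bonded to N7, which has a formal positive charge. N7 is triple-bonded to C8, and C8 bears a methyl group. The other molecule is an alkene: C6 bears two methyl groups and is double-bonded to C1, which bears one hydrogen and the trifluoromethyl group.

The step drawn here, read from left to right, is a 1,3-dipolar cycloaddition of a nitrile ylide to an alkene.

Reading across the arrow, two bonds form, C8-C6 and C5-C1. C5 and C8 are the two outer carbons of the carbon-nitrogen-carbon unit, and C6 and C1 are the two alkene carbons, so a ring closes. The drawn product is a five-membered ring of one nitrogen and four carbons, with no formal charge left. C6-C1 drops to a single bond. C5-N7 is drawn as a single bond on both sides. C6 keeps its two methyl groups and stands in the ring between C8 and C1. C8 keeps its methyl group and carries a double bond to the ring nitrogen, and C1 keeps the trifluoromethyl group and is a stereocentre in the drawing.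

For the numbers along the path, the level is B3LYP-D3(BJ)/def2-SVP in the gas phase, the energies are given in electronic energy and a barrier is counted from the complex of the two partners, unless something else is named. Bond orders are Wiberg bond orders in the IAO basis.

Take the atom pairs of the two forming bonds, C8 with C6 and C5 with C1: at 2% of the stretch of the path in which the bonds change, the electronic energy at B3LYP-D3(BJ)/def2-SVP in the gas phase is 4.0 kcal/mol above the complex of the two partners, with C8-C6 at 2.71 Å (bond order 0.06), C5-C1 at 3.01 Å (0.04).

Where does the transition state lie on the path? 38% of the stretch of the path in which the bonds change lies before the transition state.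

How far have the forming bonds come in bond order at that transition state? At the transition state the two forming bonds stand, on average, at 22% of their change in bond order; under 40% counts as early and over 60% as late, so it is early; the per cent of the stretch measures something else, the place on the way.

How high is the transition state? The climb comes out as a barrier of 7.3 kcal/mol above the complex of the two partners, in electronic energy at B3LYP-D3(BJ)/def2-SVP in the gas phase. Beside it stands a barrier of 9.0 kcal/mol above the complex of the two partners, in electronic energy at ωB97M-V/def2-TZVP//B3LYP-D3(BJ)/def2-SVP in the gas phase.

The path has a single stage.

Beyond the transition state, the atoms to look at are again C8 with C6 and C5 with C1: at 98% of the stretch of the path in which the bonds change, the electronic energy at B3LYP-D3(BJ)/def2-SVP in the gas phase is 48.1 kcal/mol below the complex of the two partners, with C8-C6 at 1.67 Å (bond order 0.91), C5-C1 at 1.74 Å (0.90).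

The path goes on beyond the point at 98% of that stretch: the energy there is still 15.9 kcal/mol above the minimum at the product end of the path. The calculation finds a -64.0 kcal/mol reaction energy between the minima at the two ends of the path, in electronic energy at B3LYP-D3(BJ)/def2-SVP in the gas phase. With the geometries unchanged, a better level, ωB97M-V/def2-TZVP, gives this step a reaction energy of -72.5 kcal/mol.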